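Let us put the step on the board: `[c:6]1c([C@H](C)NC(=O)c2cccc(c2)C(F)(F)F)ccc(c1N(C(c1cnc2n1cccc2)=O)C[CH:7]=[CH2:2])C>>Cc1ccc([c:6]2c1N(C(c1cnc3n1cccc3)=O)C[C@H:7]2[CH2:2])[C@H](C)NC(=O)c1cc(C(F)(F)F)ccc1`. We begin with the bonds. C7-C6 forms, no bond breaks, and C2-C7 becomes a single bond. The drawing shows an attack of an aryl radical on an allyl group that makes a five-membered ring.

Now we look at what surrounds the reacting atoms. C6 is the ring carbon that carries the unpaired electron. One of its ring neighbours bears the nitrogen; the other bears the side chain with the secondary amide. That nitrogen holds the allyl group through its methylene, and it also holds a carbonyl group. C7 is the inner alkene carbon and C2 the terminal methylene. In the product, C7 is a ring carbon, and C2 is a methylene outside the ring with the unpaired electron on it.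

So we have three questions on the board. How long is the forming bond at the transition state? How much has C2-C7 stretched there? And what does the closure cost in energy?

For the alkene, the calculation returns a C2-C7 separation of 1.33 Å at the start of the path. Now the saddle point itself: the computation shows C7-C6 measuring 2.27 Å at the transition state, with C2-C7 at 1.35 Å at the saddle point. On the other side of the saddle point, the optimised structure has a C7-C6 distance of 1.53 Å in the path's last minimum, alongside C2-C7 measuring 1.48 Å at the path's end.

We turn now to energies: gas-phase electronic energy is meant, counted from the minimum at the start of the path. Both energies and geometries are those of the neural network potential OrbMol v2. For the closure, the calculation gives a barrier of 4.9 kcal/mol. The computed balance of the step is a reaction energy of -28.2 kcal/mol, between the two end minima. The path started from one starting conformer. The potential mimics ωB97M-V/def2-TZVPD.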